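`CC(=O)N[c:4]1o[cH:6][cH:5][cH:2]1.C[N:7]=[O:8]>>CC(=O)N[C@:4]12O[C@H:6]([CH:5]=[CH:2]1)[N:7](C)[O:8]2`

`CC[c:4]1o[cH:6][cH:5][cH:2]1.C[N:7]=[O:8]>>CC[C@:4]12O[C@H:6]([CH:5]=[CH:2]1)[N:7](C)[O:8]2`

The pair shown is made of two reactions of a single class: each time, from left to right as drawn, a hetero-Diels-Alder reaction of a diene with a heterodienophile.

Both reactions have the same partner on the left-hand side: a nitroso compound with a methyl group on N7 and a double bond between N7 and O8. Beside it stands a five-membered ring of one oxygen and the four carbons C4, C2, C5 and C6. On the right-hand side of each reaction stands a single bicyclic molecule that holds all the atoms of the left. It has two new bonds, C6-N7 and C4-O8. These close a six-membered ring of C4, O8, N7, C6, C5 and C2, and the ring oxygen now bridges C4 and C6. No link between two atoms is gone altogether; what is gone is double-bond character. C2-C4, C6-C5 and N7-O8 are double on the left and single on the right, while C5-C2 is the double bond of the right-hand side. The one changed group is the substituent on C4, an atom that takes part in a new bond. The acetamido member has an acetamido group there, joined through its nitrogen, and the ethyl member has an ethyl group, joined through its methylene carbon. The group stands on C4 on both sides of each reaction.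

Both reaction energies are defined alike: the difference between the separate, relaxed molecules of the two sides, with the left-hand side subtracted; a difference of 1.0 kcal/mol or less is too close to call; above that, the lower reaction energy is the more negative or less positive one; the structures of reactants and products were optimised once, in the gas phase, and both media use them; the reaction energies compared are electronic ones, from the single level B3LYP-D3(BJ)/def2-SVP.

For the reaction energy in the gas phase the calculation returns -5.1 kcal/mol for the acetamido member and -6.0 kcal/mol for the ethyl member: a difference of 0.9 kcal/mol, too close to call.

In a conductor-like polarizable continuum model of acetonitrile the reaction energy of the acetamido member is -4.4 kcal/mol and that of the ethyl member -6.1 kcal/mol; the difference comes to 1.7 kcal/mol, and the lower value belongs to the ethyl member.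

Run the ethyl member's reaction forwards and the acetamido member's backwards, on paper: the energy of that exchange is the ethyl member's reaction energy less the acetamido member's.

As the medium changes, the acetamido member's reaction energy shifts by +0.7 kcal/mol, the ethyl member's by -0.1 kcal/mol; the difference reads -0.9 kcal/mol in the gas phase and -1.7 kcal/mol in the conductor-like model of acetonitrile and so changes by 0.8 kcal/mol.

The count for this class covers 479 pairs built from 470 reactions: the median shift of a reaction energy is 2.1 kcal/mol in size, the median change of a difference 0.6 kcal/mol; eight in ten differences change by 1.3 kcal/mol or less; a lower member can be named in the gas phase in 337 pairs: in the conductor-like model of acetonitrile the same member is lower in 318, the other in 1, and the call is too close in 18; the pairs counted for the class include this pair.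

If a pair is a new one of this class, take the difference in the conductor-like model of acetonitrile to be its value in the gas phase: within 1.3 kcal/mol of that value eight times out of ten; the lower member stays the lower in 318 of 337 pairs that can be ranked; a difference changes by 0.6 kcal/mol in the median, a reaction energy on its own shifts by 2.1 kcal/mol: at least twice as much; what is measured is the change of medium, not the error of the continuum model.

Held against that rule, this pair's difference changes by 0.8 kcal/mol, within the rule's 1.3 kcal/mol; no ranking can be given in the gas phase; in the conductor-like model of acetonitrile the ethyl member is the lower.

How often such an estimate holds was counted on some computed cases of the class; for further cases it may hold less often.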